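Look at the reactant `C=[C:8]([C:5](=O)[OH:6])[C:3](C)=O` before anything else. C8 is an alkene carbon that carries a terminal methylene group and two carbonyl substituents. One substituent is a carboxylic acid, whose carbonyl carbon is C5 and whose hydroxyl oxygen is O6. The other is an acetyl group, whose carbonyl carbon C3 also bears a methyl group. The products are `C[C:3](=O)[OH:6]` and `C=[C:8]=[C:5]=O`.

What has to happen to get there? The hydroxyl group moves from one carbonyl carbon to the other. C3-O6 forms. C5-O6 breaks. C3-C8 breaks, which sets the acetyl carbon free of the alkene carbon. C5-C8 is drawn single in the reactant and double in the product, so it gains double-bond character. The four reacting atoms O6, C5, C8 and C3 close a ring of four atoms at the transition state.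

What would you say from the drawing alone? A forecaster who saw only the structures tried. The forecaster reasoned that C3 is electrophilic, so it expected the hydroxyl oxygen to start bonding to C3 at the outset. It expected C5-O6 to let go only at the end of the sequence. The forecaster pictured a single saddle point and a path that would run as one continuous stage. The forecaster thought the cumulated product to be high in energy, so the transition state should come late. The forecaster argued that four-centre fragmentations carry large barriers, and its estimate of the barrier should be read with that in mind.

Now walk along the computed path with me. Two conventions come before any value: energies are given in electronic energy at B3LYP-D3(BJ)/def2-SVP in the gas phase, unless something else is named, and a barrier is counted from the minimum at the reactant end of the path, and the charges are IAO charges and the bond orders are of Wiberg's kind, in the IAO basis.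

Where do the three changing bonds stand on the way up? Keep your eye on O6, which sits between its old partner C5 and its new partner C3: 23% into the stretch of the path in which the bonds change, the electronic energy at B3LYP-D3(BJ)/def2-SVP in the gas phase stands at 35.3 kcal/mol above the minimum at the reactant end of the path; C3-O6 is 2.01 Å long (bond order 0.17), C3-C8 is 1.55 Å long (0.90), C5-O6 is 1.59 Å long (0.76).

How high is the top? The path reaches a barrier of 64.8 kcal/mol in electronic energy above the minimum at the reactant end of the path at B3LYP-D3(BJ)/def2-SVP in the gas phase. On the same geometry the second method puts a barrier of 66.1 kcal/mol in electronic energy above the minimum at the reactant end of the path at ωB97M-V/def2-TZVP//B3LYP-D3(BJ)/def2-SVP in the gas phase. For the height, the blind forecast of 49.0 kcal/mol for the barrier in electronic energy above the minimum at the reactant end of the path at B3LYP-D3(BJ)/def2-SVP in the gas phase was 15.8 kcal/mol too low.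

Where on the path does that top lie? The transition state comes at 59% of the stretch of the path in which the bonds change. On the matter of position, the blind forecast that the transition state would be late does not hold: judged by how far the bond changes have come, the transition state is central.

Do the bonds change in a sequence? Look at the carbon-carbon bond that holds the acetyl group: along the path C3-C8 lags behind C5-O6. So the forecast that C5-O6 would let go only at the end of the sequence does not hold. Against the new bond to oxygen, along the path C3-O6 changes before C3-C8. That leaves the two bonds at O6. The blind forecast that C3-O6 would change before C5-O6 along the path has the numbers leaning against it: the bond orders on the way up put C5-O6 ahead, though not by enough on every measure for a firm call.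

And the form of the path as a whole? The forecast that the path would run in one stage holds: along the path the bonds change in one stage.

Finally go to the product end and look at the separating fragments, acetic acid on one side and the cumulene on the other: 99% into the stretch of the path in which the bonds change, the electronic energy at B3LYP-D3(BJ)/def2-SVP in the gas phase stands at 42.4 kcal/mol above the minimum at the reactant end of the path; C3-O6 is 1.37 Å long (bond order 1.03), C3-C8 is 2.33 Å long (0.09), C5-O6 is 2.58 Å long (0.02).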